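`C1CC([C@@H:6]2[O:4][O:5][O:3][CH2:8]2)C1`

On C6 of the five-membered ring sit a cyclobutyl group and one hydrogen, and next to it C8 carries two hydrogens: `C1CC([C@@H:6]2[O:4][O:5][O:3][CH2:8]2)C1>>[O+:3]([O-:5])=[CH2:8].C1CC([CH:6]=[O:4])C1`. As drawn, from left to right, this step is a cycloreversion of a primary ozonide to a carbonyl oxide and a carbonyl compound. Between these two carbons, which are bonded to each other, the ring holds a chain of three oxygens, O3, O5 and O4, with O3 on C8 and O4 on C6. Two bonds break, C8-C6 and O5-O4. C8-O3 rises to a double bond, and O3 takes a formal plus charge while O5, still bonded to it, takes a formal minus charge in `C=[O+][O-]`. O4-C6 rises to a double bond as well, and C6 with its hydrogen becomes the aldehyde group on the cyclobutane ring of `[O:4]=[CH:6]C1CCC1`. C6 is drawn as a stereocentre in the reactant, and that centre is gone in the aldehyde. The zero of every barrier is the reactant at its lowest located minimum; the geometries are those optimised in the gas phase, and a solvent model enters by single-point energies on them; the level is B3LYP-D3(BJ)/def2-SVP throughout, and the kind of energy is electronic. From the gas phase to a conductor-like polarizable continuum model of toluene this step's barrier goes from 18.7 kcal/mol to 16.6 kcal/mol, and the shift is -2.1 kcal/mol. Among the steps counted for the class, 32 in all, the median shift of the barrier is -1.6 kcal/mol; eight of ten lie between -1.8 kcal/mol and -1.2 kcal/mol; this step, itself counted, lies below that span. When a further step of the class is taken up, take 1.6 kcal/mol off the value in the gas phase, and the result estimates that step's barrier in the conductor-like model of toluene, plus or minus 0.4 kcal/mol (so far does the span reach from its median); the margin is as wide as the shift scatters in the class and says nothing of a model's accuracy. Carried out on this step, the rule gives 18.7 kcal/mol less 1.6 kcal/mol, that is 17.1 kcal/mol; the barrier computed in the conductor-like model of toluene is 16.6 kcal/mol, so that 0.5 kcal/mol lies between the two, outside the margin; with nothing taken off the gap would be 2.1 kcal/mol.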